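The ring in which the bonds change is the place to start, and the reaction as drawn is `CC(=O)[C:7](=[CH2:2])[CH2:3][S:5][C:8]#[N:4]>>CC(=O)[C:7]([CH2:2][N:4]=[C:8]=[S:5])=[CH2:3]`. At the saddle point the reacting atoms form a ring of six atoms: C2, C7, C3, S5, C8 and N4.

Read the left side along the chain. C2 is a terminal methylene, doubly bonded to C7. C7 carries the acetyl group and is singly bonded to C3. C3 is a methylene bonded to S5, and S5 holds the cyano group, with C8 triple-bonded to N4. This is an allylic thiocyanate with a methyl ketone on the middle carbon of the allyl unit.

The right side holds the same atoms joined another way. N4 is bonded to C2, and C8 stands between N4 and S5 as a carbon with two double bonds: the isothiocyanate group. S5 is a terminal atom, bonded to C8 alone. C3 is now the terminal methylene, doubly bonded to C7.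

Count what has to happen to get there. One bond forms and one breaks: N4-C2 forms and S5-C3 breaks. Four others change order in the same step: C3-C7 rises to a double bond, C7-C2 drops to a single bond, C8-S5 rises to a double bond, and N4-C8 drops to a double bond. C7 has a double bond in both structures, and its partner differs: C2 on the left, C3 on the right. The acetyl group stands on C7 on both sides, and none of its bonds changes as drawn. Nothing enters and nothing leaves, so reactant and product are isomers. What does it cost to pass through this ring of six atoms at the saddle point?

Energies are electronic, at B3LYP-D3(BJ)/def2-SVP; the barrier is counted from the minimum at the reactant end of the path; each number in a solvent rests on single points at the gas-phase geometries and is set against the gas phase; 0.5 kcal/mol or less counts as about the same. For this rearrangement the calculation finds a barrier of 19.3 kcal/mol in the gas phase. For acetonitrile, the conductor-like model raises the barrier by 0.6 kcal/mol; SMD lowers it by 0.5 kcal/mol: the second counts as about the same as in the gas phase. For toluene, the conductor-like model raises the barrier by 0.4 kcal/mol; SMD lowers it by 0.6 kcal/mol: the first counts as about the same as in the gas phase. In the conductor-like model the barrier comes out about the same in acetonitrile and in toluene: 0.2 kcal/mol apart. Charges are IAO charges. The labelled atoms are C2, C7 and C3 of the allyl unit and S5, C8 and N4 of the thiocyanate group; at them N4-C2 forms, S5-C3 breaks, C3-C7 and C8-S5 rise to double bonds, C7-C2 drops to a single bond and N4-C8 drops to a double bond. Signs aside, the labelled atoms bear 0.37 e less charge at the transition state than at the reactant end of the path. Of every 100 steps computed alike whose labelled atoms bear over 0.10 e less charge, signs aside, at the transition state, acetonitrile in the conductor-like model lowers the barrier in 31, leaves it about the same in 37 and raises it in 32: this step is one of the 32 with the higher barrier; in SMD acetonitrile leaves this step's barrier about the same. With the geometries unchanged, a better level, ωB97M-V/def2-TZVP, gives this step a gas-phase barrier of 27.5 kcal/mol.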